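Which bonds change in the step `C/[N+:3]([CH2-:9])=[CH:6]\C#N.C[C:2]#[C:5]Br>>C[N:3]1[CH2:9][C:2](C)=[C:5](Br)[C@H:6]1C#N`, and how high is its barrier?

Two bonds have to be made, C6-C5 and C9-C2, and no bond has to be cut outright. C5-C2 is a triple bond as drawn in the reactant and a double bond as drawn in the product, and N3-C6 goes from a double bond to a single bond. Start with the three-atom unit in `[CH2-:9]/[N+:3](C)=[CH:6]/C#N`: the methylene end C9, the nitrogen N3 and the carbon C6. N3 bears a formal plus charge and a methyl group, C9 bears a formal minus charge, and C6 carries the cyano group and one hydrogen. Now take `C[C:2]#[C:5]Br`, which holds the triple bond between C2 and C5: C2 bears a methyl group and C5 bears the bromine. The drawn product fixes the pairing of the ends. C9 bonds to C2, and C6 bonds to C5. The carbon with the methyl group thus comes to stand next to the methylene carbon, and the carbon with the bromine next to the carbon with the cyano group. The product `C[C:2]1=[C:5](Br)[C@@H:6](C#N)[N:3](C)[CH2:9]1` is a five-membered ring of one nitrogen and four carbons. Going round it from N3, one meets C9, C2, C5 and C6, and then N3 again. No substituent moves: the bromine stays on C5, the methyl group on C2, the cyano group on C6 and the other methyl group on N3. C9 keeps its two hydrogens and C6 its one. Both formal charges of `[CH2-:9]/[N+:3](C)=[CH:6]/C#N` are gone in the drawn product, and C6 is now a stereocentre. What remains to be answered is the height of the barrier on the way to this ring.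

No structure was relaxed in a solvent: each number there rests on single points at the gas-phase geometries and is set against the gas phase; energies are electronic, at B3LYP-D3(BJ)/def2-SVP, the barrier counted from the complex of the two partners; 0.5 kcal/mol or less counts as about the same. For this step the calculation finds a barrier of 6.9 kcal/mol in the gas phase. In the conductor-like model acetonitrile raises the barrier by 1.0 kcal/mol and toluene raises it by 0.5 kcal/mol: the second counts as about the same as in the gas phase. In SMD acetonitrile raises the barrier by 0.6 kcal/mol and toluene raises it by 0.2 kcal/mol: the second counts as about the same as in the gas phase. For each solvent the two continuum models, the conductor-like one and SMD, give barriers within 0.5 kcal/mol of each other. By charge is meant the IAO charge. The labelled atoms are C9, N3 and C6 of `[CH2-:9]/[N+:3](C)=[CH:6]/C#N` and C2 and C5 of `C[C:2]#[C:5]Br`: C6-C5 and C9-C2 form, N3-C6 goes from a double bond to a single bond, and C5-C2, a triple bond as drawn in the reactant, is a double bond as drawn in the product. The labelled atoms bear 0.12 e less charge, whatever its sign, at the transition state than at the reactant end of the path. Take 100 steps computed alike whose labelled atoms bear over 0.10 e less charge, signs aside, at the transition state: acetonitrile in the conductor-like model lowers the barrier in 31 of them, leaves it about the same in 36 and raises it in 33; this step is among the 33 with the higher barrier; in SMD acetonitrile raises this step's barrier.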